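Which bonds change in the step `C[N:1]=[CH2:8].C[N:7](N)[CH3:6]>>C[N:1]([CH2:8][N:7](C)N)[CH3:6]`, and what does its barrier say for a further step of the same class? The steps of one class all share one pattern of changing bonds between the same elements; in this step two carbon-nitrogen bonds form, a carbon-nitrogen bond breaks and a carbon-nitrogen double bond becomes a single bond; the members are steps that start from two molecules, taken from a public data set and computed anew. The class takes in which changing bonds share an atom and leaves out all else in a structure; in size the members go up to 10 non-hydrogen atoms. The bonds to be made are N7-C8 and C6-N1, the bond to be broken is C6-N7, and C8-N1 drops to a single bond. One molecule, `[CH2:8]=[N:1]C`, is an imine: N1 carries a methyl group and is double-bonded to C8, a methylene carbon with two hydrogens. The other, `C[N:7]([CH3:6])N`, is a hydrazine: N7 carries two methyl groups and an amino group, and one of those methyl groups is C6, a carbon with three hydrogens. Each new bond joins an atom of the imine to an atom of the hydrazine: C8 and N1 belong to the imine, N7 and C6 to the hydrazine. At the saddle point, N1, C8, N7 and C6 form a ring of four atoms. The product `C[N:1]([CH3:6])[CH2:8][N:7](C)N` has the two nitrogens linked through the methylene carbon C8: N1 now bears two methyl groups and C8, and N7 bears one methyl group, the amino group and C8. Both barriers count from the separated molecules, at B3LYP-D3(BJ)/def2-SVP in the gas phase, with geometries and harmonic frequencies of that level; in this class two molecules meet at the saddle point. At absolute zero the vibrations still hold energy, the zero-point energy; its change up to the saddle point corrects the electronic barrier. A correction of +0.2 kcal/mol leads from this step's barrier of 64.5 kcal/mol in electronic energy to 64.7 kcal/mol with zero-point energy. Counted over 102 of the class's steps, the correction has a median of +1.2 kcal/mol; the middle four fifths reach from +0.1 kcal/mol to +1.9 kcal/mol; the step told here lies inside that range. The rule to carry over: electronic barrier plus 1.2 kcal/mol gives the barrier with zero-point energy, within 1.1 kcal/mol for at least four in five counted steps. Applied here the rule yields 65.7 kcal/mol, the calculation 64.7 kcal/mol; that leaves 1.0 kcal/mol, which is inside the margin.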